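What happens in this step, how high is its barrier, and what does its class say about a next step of the same kind?

The reactant `C=C[C:4](=C)[C:2](=[O:5])[NH:3]C` is a secondary amide attached to a diene. The reacting carbon C4 is a diene carbon: it bears a vinyl group, a methylene end by a double bond, and the carbonyl carbon C2 by a single bond. C2 carries O5 by a double bond and N3 by a single bond. N3 bears one hydrogen and a methyl group. The reaction as drawn is `C=C[C:4](=C)[C:2](=[O:5])[NH:3]C>>[O+:5]#[C-:2].C=C[C:4](=C)[NH:3]C`. By its class are meant the steps of two public data sets, computed anew, that share its pattern of bonds formed, broken and changed in order between the same elements.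

Two bonds break and one forms. C2-C4 breaks and N3-C2 breaks, so the carbonyl carbon parts from both of its neighbours other than oxygen. N3-C4 forms in the same step, so the nitrogen passes from the carbonyl carbon to the diene carbon. At the saddle point the three atoms N3, C2 and C4 form a ring, and C2-O5 lies outside it.

C2 and O5 end up as a molecule of their own, carbon monoxide, `[C-:2]#[O+:5]`. Their bond, drawn double in the amide, is drawn triple here, with a formal negative charge on C2 and a formal positive charge on O5. The other product, `C=C[C:4](=C)[NH:3]C`, is an amine whose new bond is N3-C4: C4 now bears the nitrogen, and N3 bears C4, its hydrogen and its methyl group.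

Electronic energies in the gas phase, barriers from the minimum at the reactant end of the path; both levels on geometries from B3LYP-D3(BJ)/def2-SVP. +0.1 kcal/mol: by so much this step's barrier moves from M06-2X/def2-TZVP, 93.8 kcal/mol, to ωB97M-V/def2-TZVP, 93.9 kcal/mol. For that change the class's median is +0.1 kcal/mol over 58 steps computed alike; eight of ten lie between -0.9 kcal/mol and +0.8 kcal/mol; this step lies inside that span. A small median move, +0.1 kcal/mol: what counts on a next step of this class computed alike is the allowance, 1.0 kcal/mol around the barrier at M06-2X/def2-TZVP with the median added: it held in eight of ten or more of these steps. On this step itself 93.8 kcal/mol with the median added gives 93.9 kcal/mol, 0.0 kcal/mol from the 93.9 kcal/mol at ωB97M-V/def2-TZVP: within that allowance; with nothing added the two barriers lie 0.1 kcal/mol apart; this step is one of the 58 steps counted.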